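Read the drawing of `[H]/[N:5]=[C:3](/C)N.N[CH:2]=[O:7]>>C[C:3]1(N)[O:7][CH:2](N)[NH:5]1` at the reacting atoms: C3 carries a methyl group and an amino group, C2 carries an amino group and a hydrogen, and N5 carries a hydrogen. A class here gathers steps in which the same bonds change; in this step a carbon-nitrogen bond forms, a carbon-oxygen bond forms, a carbon-nitrogen double bond becomes a single bond and a carbon-oxygen double bond becomes a single bond; its fellow members are steps that start from two molecules, from a public data set, recomputed here. In the steps of one class the same bonds change and the same ones share an atom; the members have at most 9 non-hydrogen atoms. One molecule is acetamidine, with C3 as its central carbon and N5 at the end of its double bond. The other is formamide, the simplest amide, with C2 as its carbonyl carbon and O7 as its carbonyl oxygen. Each brings one double bond to the step, a carbon at one end and a heteroatom at the other. N5 joins the carbonyl carbon in a new bond, N5-C2. O7 joins the central carbon of the acetamidine in a new bond, C3-O7. C2-O7 drops to a single bond, and C3-N5 drops to a single bond. At the saddle point the reacting atoms form a ring of four atoms. The product has a four-membered ring with oxygen and nitrogen facing each other across it: C3 now bears the methyl and amino groups besides O7 and N5, and C2 bears its hydrogen and amino group besides the same two ring atoms. Barriers from the separated molecules, in electronic energy, in the gas phase, on geometries optimised at B3LYP-D3(BJ)/def2-SVP. At M06-2X/def2-TZVP this step's barrier is 36.3 kcal/mol, at ωB97M-V/def2-TZVP 34.7 kcal/mol: a move by -1.6 kcal/mol. Among the 88 steps of its class computed alike the median move is -1.5 kcal/mol; between -2.3 kcal/mol and -0.9 kcal/mol lie eight of ten: this step lies inside that span. An estimate for a next step of the class computed alike: its barrier at M06-2X/def2-TZVP and the class's median on top, 0.8 kcal/mol either way, for the barrier at ωB97M-V/def2-TZVP; eight of ten or more of the counted steps bear that out. This step's own barriers, 36.3 kcal/mol at M06-2X/def2-TZVP and 34.7 kcal/mol at ωB97M-V/def2-TZVP, differ by 1.6 kcal/mol; once the median is added the distance is 0.1 kcal/mol (the sum: 34.8 kcal/mol): within the allowance. This step is itself among the 88 steps counted.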